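Here is my reaction, `c1ccc2C(C(=C(Cl)C(c2c1)=O)N[c:8]1ccc(F)[c:5]([cH:7]1)C(F)(F)F)=O.[CH3:4]>>[CH3:4][C@@H:7]1[C:8](NC2C(c3c(C(C=2Cl)=O)cccc3)=O)C=CC(=[C:5]1C(F)(F)F)F`: how high is the barrier, and how long is C7-C4 in the transition structure?

On seeing the structures, the forecaster thought the attack on the ring would cost it its aromatic character. It reasoned that the new carbon-carbon sigma bond would offset that cost in part.

As drawn, the step is an attack of a small carbon radical at a ring carbon of a six-membered aromatic ring.

Let us read the drawing slowly. C7 carries a hydrogen and stands between C8, which bears the nitrogen, and C5, which bears the trifluoromethyl group. In the product C7 holds C4 and that hydrogen, and the unpaired electron is drawn on C8. C7-C4 forms, and C8-C7 and C5-C7 each drop to a single bond.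

Back to the forecaster's reasoning on the height. The forecaster reasoned that the free energy barrier would sit above the electronic one because two separate species would become one. It expected the nitrogen lone pair to stabilize the developing radical at C8, but it thought conjugation into the chloroquinone would weaken that donation. The forecaster expected the trifluoromethyl group to give polar help to the methyl radical. That group should also hinder the approach, but the penalty should be small for so small a radical. The forecaster judged that these effects would nearly cancel, and it concluded that the barrier would lie close to that of an ordinary arene.

On the length, the forecaster expected an early transition state since the addition should release energy. It reasoned that the forming bond would remain long there.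

Now to the calculation: gas-phase free energy (1 atm, 298 K, Grimme's treatment of low modes) is meant, measured from the separate molecules. The source of geometries and energies is a neural network potential, OrbMol v2.

For the addition at C7, the calculation returns a barrier of 16.9 kcal/mol. The blind guess of 17.0 kcal/mol for the barrier proved 0.1 kcal/mol too high. The step comes out with a reaction energy of -6.3 kcal/mol between the separated, relaxed molecules of both sides. A single initial conformer lies behind the barrier.

Next, the ring around C7. One ring bond shows C8-C7 of length 1.39 Å in the path's first minimum, C8-C7 at 1.41 Å in the transition structure and C8-C7 at 1.50 Å at the product end of the path. Its neighbour on the other side of C7 has C5-C7 of length 1.38 Å at the path's start, C5-C7 at 1.41 Å at the saddle and C5-C7 at 1.50 Å in the path's last minimum.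

That leaves your second question, the new bond. The optimised structures have a C7-C4 length of 1.55 Å at the product end of the path and C7-C4 at 2.21 Å at the transition state. The forecast of 2.29 Å for C7-C4 turned out 0.08 Å too long. The potential imitates ωB97M-V with def2-TZVPD. One shift fitted to DFT on related steps raised the energy of the separated reactants by four tenths of a kcal/mol.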